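Which way round does this dipole add to the alkene, and how high is each barrier?

Let us start with what is drawn. The dipole is `C/[N+:8]([CH2-:7])=[CH:3]/[C:5](C)=O`. Its middle atom, N8, carries a methyl group and a formal positive charge. C3 is double-bonded to N8 and bears an acetyl group, with C5 as the carbonyl carbon. C7 is a bare methylene end with a formal negative charge. The alkene is `CO[CH:2]=[CH2:1]`: C2 bears the methoxy group and C1 is a bare methylene end.

Two bonds form on every path, and there are two ways to pair the ends. If C3 joins C1 and C7 joins C2, the carbons bearing the acetyl and methoxy groups end up apart. If C3 joins C2 and C7 joins C1, these substituted carbons are bonded. Each pairing comes in two shapes. In endo the methoxy group points to the side of the dipole's middle atom, and in exo it points away from it. The endo substituted carbons apart path leads to `CO[C@@H]1C[C@@H](C(C)=O)N(C)C1` and the exo substituted carbons bonded path to `CO[C@@H]1CCN(C)[C@@H]1C(C)=O`. The exo substituted carbons apart path leads to `CO[C@H]1C[C@@H](C(C)=O)N(C)C1` and the endo substituted carbons bonded path to `CO[C@H]1CCN(C)[C@@H]1C(C)=O`. Each product holds a five-membered ring with one nitrogen.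

From these structures the forecaster reasoned that the acetyl group would pull negative charge onto C3 and its oxygen. It thought that C7 would be the electron-poor end of the dipole. The methoxy group was expected to make C1 the nucleophilic carbon of the alkene. The forecaster argued that the best match would pair C1 with C7 in the bonded paths. Pairing C1 with C3 would join the nucleophilic carbon to an end already rich in electrons and should carry a higher barrier. The forecaster expected that the acetyl and methoxy oxygens would repel each other in an endo arrangement, a mistaken premise, since with the dipole as drawn it is exo that puts the two groups on the same side. On that premise, the repulsion should count most on the bonded paths, where the two groups would sit on adjacent carbons. The forecaster expected that exo would lie below endo in both pairings. The forecaster expected that the barriers would rise in the order exo bonded, endo bonded, exo apart, endo apart.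

The level is ωB97M-V/def2-TZVP//B3LYP-D3(BJ)/def2-SVP in the gas phase, the energies are given in electronic energy and a barrier is counted from the separated molecules, unless something else is named. Turning to the four barriers, the blind forecast that the barriers would rise in the order the exo substituted carbons bonded path, the endo substituted carbons bonded path, the exo substituted carbons apart path and the endo substituted carbons apart path holds as far as the calculation tells them apart: in rising order of the barrier in electronic energy above the separated molecules at ωB97M-V/def2-TZVP//B3LYP-D3(BJ)/def2-SVP in the gas phase: the endo substituted carbons bonded path, 6.5 kcal/mol, and the exo substituted carbons bonded path, 7.2 kcal/mol, about the same; the exo substituted carbons apart path, 9.9 kcal/mol, and the endo substituted carbons apart path, 10.2 kcal/mol, about the same.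

Within the bonded pairing, the barrier in electronic energy above the separated molecules at ωB97M-V/def2-TZVP//B3LYP-D3(BJ)/def2-SVP in the gas phase of the exo substituted carbons bonded path and that of the endo substituted carbons bonded path lie 0.7 kcal/mol apart, which counts as about the same. Of these two, the endo substituted carbons bonded path and the exo substituted carbons bonded path lie too close to name a winner. Across the two pairings, the barrier in electronic energy above the separated molecules at ωB97M-V/def2-TZVP//B3LYP-D3(BJ)/def2-SVP in the gas phase of the endo substituted carbons apart path lies 3.7 kcal/mol above that of the endo substituted carbons bonded path. On the exo side, the barrier in electronic energy above the separated molecules at ωB97M-V/def2-TZVP//B3LYP-D3(BJ)/def2-SVP in the gas phase of the exo substituted carbons apart path lies 3.4 kcal/mol above that of the endo substituted carbons bonded path. As for the products of the four paths, in rising order of the reaction energy in electronic energy between the separate, relaxed molecules of the two sides at ωB97M-V/def2-TZVP//B3LYP-D3(BJ)/def2-SVP in the gas phase: the endo substituted carbons bonded path, -54.4 kcal/mol, and the exo substituted carbons apart path, -53.9 kcal/mol, and the exo substituted carbons bonded path, -53.4 kcal/mol, about the same; the endo substituted carbons apart path, -51.6 kcal/mol.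

What do the transition states look like? Bond orders are Wiberg bond orders in the IAO basis and charges are IAO charges, at B3LYP-D3(BJ)/def2-SVP. In the calculation each one is s-cis at the carbonyl group on C3. The transition state is early in all four paths. Take the two new bonds path by path. C3-C1 stands at 27% of its change in bond order at the transition state of the endo substituted carbons apart path, and C7-C2 stands at 38% of its change in bond order. Then comes the exo path with its substituted carbons bonded: C3-C2 stands at 18% of its change in bond order at the transition state of the exo substituted carbons bonded path, and C7-C1 stands at 46% of its change in bond order. Here C7-C1 is further along than C3-C2 at the transition state of the exo substituted carbons bonded path. On the exo path with those carbons apart, C3-C1 stands at 29% of its change in bond order at the transition state of the exo substituted carbons apart path, and C7-C2 stands at 44% of its change in bond order. Here C7-C2 is further along than C3-C1 at the transition state of the exo substituted carbons apart path. On the endo path with those carbons bonded, C3-C2 stands at 19% of its change in bond order at the transition state of the endo substituted carbons bonded path, and C7-C1 stands at 41% of its change in bond order. Here C7-C1 is further along than C3-C2 at the transition state of the endo substituted carbons bonded path.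

Now to the atoms of the dipole. In rising order of the charge on C3 at the transition state: the exo substituted carbons bonded path, -0.23 e, and the endo substituted carbons bonded path, -0.22 e, about the same; the endo substituted carbons apart path, -0.17 e, and the exo substituted carbons apart path, -0.16 e, about the same.

Does the barrier go with that charge?

Among the four paths, in every pair that differs in both, the lower barrier in electronic energy above the separated molecules at ωB97M-V/def2-TZVP//B3LYP-D3(BJ)/def2-SVP in the gas phase goes with the more negative charge on C3 at the transition state.

Now the charge on C7. The bonded paths show a charge of -0.18 e on C7 at the transition state of the endo substituted carbons bonded path and a charge of -0.17 e on C7 at the transition state of the exo substituted carbons bonded path. The apart paths show a charge of -0.22 e on C7 at the transition state of the endo substituted carbons apart path and a charge of -0.20 e on C7 at the transition state of the exo substituted carbons apart path.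

Does the barrier go with the charge on C7 too?

Among the four paths, in every pair that differs in both, the lower barrier in electronic energy above the separated molecules at ωB97M-V/def2-TZVP//B3LYP-D3(BJ)/def2-SVP in the gas phase goes with the less negative charge on C7 at the transition state; in one further pair the barrier differs though that charge does not.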